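The drawn structures come first: `c1c(c(cc([C@H](C[CH:1]=[CH2:8])C(=O)c2c(c3c(OC(C)(C=C3)C)cc2)OC)c1)OC)OC.c1cc(F)ccc1[C:2]#[N+:7][O-:3]>>[O:3]1[N:7]=[C:2]([CH2:8][C@H:1]1C[C@H](C(=O)c1c(c2C=CC(C)(C)Oc2cc1)OC)c1ccc(OC)c(OC)c1)c1ccc(F)cc1`. As drawn, the step is a cycloaddition of a nitrile oxide to a terminal alkene. In the substrate the alkene stands at the end of a side chain. C8 is its terminal methylene end, and C1 carries the chain. That chain is attached to a stereocentre that also bears a ketone and a dimethoxyphenyl ring. In the fluorophenyl nitrile oxide, C2 carries the fluorophenyl ring and is drawn with a triple bond to N7. N7 bears a formal positive charge and is joined to O3, which bears a formal negative charge. Two bonds form, C8-C2 and C1-O3, and C8-C1 becomes a single bond. The product carries a new five-membered ring that holds one nitrogen and one oxygen, and in that ring C2-N7 is drawn as a double bond.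

The forecaster was given the drawings, the bonds that change, the method and what was asked, but no number. The forecaster judged the alkene unactivated and expected the ketone and aryl groups to sit too far off to polarise it much. It reasoned that the barrier should resemble that of a simple aryl nitrile oxide with a monosubstituted alkene. The forecaster reasoned that the aromatic regions and oxygen atoms of the substrate would hold the polar dipole by dispersion and electrostatic contacts. That hold should be partly lost at the geometry needed for addition, and the forecaster concluded that the loss would raise the barrier. For the transition state the forecaster reasoned that the terminal carbon C8 would approach C2 easily and that orbital overlap would be largest there. It expected C8-C2 to be the shorter of the two forming bonds and C1-O3 the longer.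

OrbMol v2 (a neural network potential) yielded structures and energies. The potential imitates ωB97M-V/def2-TZVPD. A small network taught on similar steps at the potential's target DFT level corrected both geometries and energies. Gas-phase electronic energy is meant, counted from the complex of both partners. How high is the climb? This step has an activation barrier of 19.8 kcal/mol. The blind forecast of 15.0 kcal/mol for the barrier lay 4.8 kcal/mol too low. Across the whole step the calculation places a -43.8 kcal/mol reaction energy, between the minima at either end. The barrier is counted from a single arrangement and conformer of the partners, and a lower one may exist.

GFN2-xTB supplied charges and Wiberg bond orders. How far have the bonds come at the transition state? The two forming bonds show a C8-C2 bond order of 0.26 in the transition state and a C1-O3 bond order of 0.18. For the bonds inside the partners the same structure has a C8-C1 bond order of 1.69, a C2-N7 bond order of 2.06 and an N7-O3 bond order of 1.40. Next comes the charge of each partner. The substrate has given up electron density at the transition state, and the fluorophenyl nitrile oxide has taken up electron density at the transition state.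

Now the lengths. The new carbon-carbon bond has C8-C2 at 1.51 Å at the path's product end, against C8-C2 at 2.17 Å at the transition state. The guess of 2.24 Å for C8-C2 came out 0.07 Å too long. For the carbon-oxygen bond the two structures give C1-O3 of length 1.44 Å in the path's last minimum and C1-O3 at 2.30 Å at the saddle. The guess of 2.42 Å for C1-O3 was 0.12 Å too long.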